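`C[C:5](C)=[CH2:6].N/[CH:3]=[N:4]\O`

The ring of reacting atoms at the saddle point has four members, C3, N4, C5 and C6, and these atoms belong to the two molecules of the reaction as drawn: `C[C:5](C)=[CH2:6].N/[CH:3]=[N:4]\O>>C[C:5]1(C)[N:4](O)[CH:3](N)[CH2:6]1`. In this step, as in every member of its class, a carbon-carbon bond forms, a carbon-nitrogen bond forms, a carbon-carbon double bond becomes a single bond and a carbon-nitrogen double bond becomes a single bond; the members are steps that start from two molecules, all from a public data set and recomputed here. The sorting looks at the changing bonds and at which of them share an atom, at nothing beyond in the molecules; the members hold up to 10 non-hydrogen atoms.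

One molecule, `C[C:5](C)=[CH2:6]`, is a small alkene with its double bond between C5 and C6. C5 carries two methyl groups, and C6 is a methylene end with two hydrogens. The other molecule, `N/[CH:3]=[N:4]\O`, has its double bond between C3 and N4. C3 carries an amino group and one hydrogen, and N4 carries a hydroxyl group. The four reacting atoms are the atoms of these two double bonds. C6-C3 is a new bond between the methylene end and the carbon with the amino group. C5-N4 is a new bond between the carbon with the two methyl groups and the nitrogen with the hydroxyl group. In the same step, C5-C6 drops to a single bond and C3-N4 drops to a single bond. The product, `C[C:5]1(C)[CH2:6][CH:3](N)[N:4]1O`, holds a new four-membered ring of three carbons and one nitrogen, an azetidine. In it C5 bears its two methyl groups, N4 bears the hydroxyl group, C3 bears the amino group and one hydrogen, and C6 is a ring methylene.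

One level throughout, B3LYP-D3(BJ)/def2-SVP, geometries and harmonic frequencies included; 298.15 K, ideal gases at 1 atm each; in this class two molecules meet at the saddle point; each barrier is taken from the separated molecules. To the electronic barrier are added the changes in zero-point energy and thermal enthalpy and the entropy term, which is minus the temperature times the change in entropy. This step's barrier: 57.2 kcal/mol in electronic energy, 70.0 kcal/mol in free energy; the correction is +12.8 kcal/mol. By itself the entropy term is +13.3 kcal/mol: two molecules that moved freely are one unit at the saddle point, and that motion is now vibration. Counted over 82 of the class's steps, the correction has a median of +13.4 kcal/mol; the middle four fifths reach from +12.1 kcal/mol to +14.4 kcal/mol; the step told here lies inside that range. For a further step of the class: its electronic barrier plus 13.4 kcal/mol, margin 1.3 kcal/mol: enough in at least four of five counted steps. Here: 57.2 kcal/mol plus 13.4 kcal/mol makes 70.6 kcal/mol, against 70.0 kcal/mol computed: 0.6 kcal/mol apart, inside the margin.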